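`FC(F)[C@@:1]12O[C@@H:4]([CH:8]=[CH:5]1)[C:7](C(F)(F)F)=[C:2]2C(F)(F)F>>FC(F)[c:1]1o[cH:4][c:7](C(F)(F)F)[c:2]1C(F)(F)F.[CH:5]#[CH:8]`

`FC(F)(F)[C:7]1=[C:2](C(F)(F)F)[C@:1]2(c3ccncc3)O[C@H:4]1[CH:8]=[CH:5]2>>FC(F)(F)[c:7]1[c:2](C(F)(F)F)[c:1](-c2ccncc2)o[cH:4]1.[CH:5]#[CH:8]`

The pair shown is made of two reactions of a single class: from left to right as drawn, a retro-Diels-Alder loss of an alkyne from a 7-oxanorbornadiene to a furan each time.

In the difluoromethyl member and the 4-pyridyl member alike, the left-hand side is a single bicyclic molecule in which an oxygen atom bridges C1 and C4. Two carbon links also join those atoms: C2 and C7, connected by a double bond and each bearing a trifluoromethyl group, and C5 and C8, connected by a double bond and each bearing hydrogen. The right-hand side of each reaction holds two molecules: a furan, whose five-membered ring consists of C1, C2, C7, C4 and the oxygen atom, and the alkyne built from C5 and C8. Two bonds break, C1-C5 and C4-C8. No bond on the right-hand side joins two atoms that are unbonded on the left-hand side; the remaining changes lie in the kind of bond. C1-C2 rises to a double bond, and C7-C4 rises to a double bond as well. C2-C7 drops to a single bond. C8-C5, a double bond on the left-hand side, is a triple bond on the right-hand side. The changed group is the substituent on C1: a difluoromethyl group in the difluoromethyl member, and in the 4-pyridyl member a pyridine ring attached through the ring carbon opposite its nitrogen. On the left-hand side this group sits directly on C1, one end of the breaking bond C1-C5. On the right-hand side it sits on the same atom, now a furan ring carbon bonded to the oxygen atom and to C2.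

Lower means further towards the negative; at 1.0 kcal/mol or less apart, two reaction energies are too close to call; a reaction energy is, for both members, the difference between the separate, relaxed molecules of the two sides, left-hand side subtracted from right-hand side; the same structures, those optimised in the gas phase, are used in both media; neither the kind of energy nor the level changes: each number is an electronic reaction energy at B3LYP-D3(BJ)/def2-SVP.

Taken in the gas phase, the reaction energy is 18.1 kcal/mol in the difluoromethyl member's case and 12.4 kcal/mol in the 4-pyridyl member's, so that the 4-pyridyl member lies 5.7 kcal/mol lower.

The difluoromethyl member's reaction energy in a conductor-like polarizable continuum model of acetonitrile amounts to 15.7 kcal/mol, the 4-pyridyl member's to 10.9 kcal/mol, so that the 4-pyridyl member lies 4.8 kcal/mol lower.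

The 4-pyridyl member's reaction energy less the difluoromethyl member's equals the energy of an exchange on paper, in which the 4-pyridyl member's reaction runs forwards and the difluoromethyl member's backwards.

Between the gas phase and the conductor-like model of acetonitrile the shifts in reaction energy are -2.4 kcal/mol for the difluoromethyl member, -1.5 kcal/mol for the 4-pyridyl member; with its sign, the difference is -5.7 kcal/mol before and -4.8 kcal/mol after the change, 0.9 kcal/mol apart.

For this class the count runs over 202 pairs, which draw on 157 reactions: one reaction energy shifts by 1.0 kcal/mol and a pair's difference by 0.4 kcal/mol (median sizes); in eight pairs out of ten the difference changes by 0.8 kcal/mol at most; a lower member can be named in the gas phase in 108 pairs: in the conductor-like model of acetonitrile the same member is lower in 99, the other in none, and the call is too close in 9; this pair was itself counted.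

For a pair of the class that was not counted, carry the difference in the gas phase over unchanged; eight times out of ten the difference in the conductor-like model of acetonitrile lies within 0.8 kcal/mol of that; of the 108 ranked pairs the ranking survives in 99; single reaction energies are shifted at least twice as much, 1.0 kcal/mol against 0.4 kcal/mol in the median; the 0.8 kcal/mol reflects how the differences scatter, not how accurate the continuum model is.

Held against that rule, this pair's difference changes by 0.9 kcal/mol, outside the rule's 0.8 kcal/mol; in the gas phase as in the conductor-like model of acetonitrile, the lower reaction energy belongs to the 4-pyridyl member.

How often such an estimate holds was counted on some computed cases of the class; for further cases it may hold less often.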